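The forecaster's first thought was that two oxygens would swap carbons across one carbon-carbon bond that stays intact. Before retelling the rest, I want the structures down for myself.

The reactant is `C1[O:4][C@H:1]1[C@H:5]1C[O:2]1`: two three-membered rings, each with one oxygen, joined through the bond between C1 and C5. O4 is bonded to C1, and O2 is bonded to C5. The product is `C1[O:4][C@H:5]2C[O:2][C@@H:1]12`: two four-membered rings that share that same bond between C1 and C5. Comparing the two drawings, O4-C1 breaks and C5-O2 breaks. In exchange, O4-C5 forms and C1-O2 forms. The four reacting atoms make a ring of four at the transition state.

Now the forecast. The forecaster reasoned that the step has neither a polar leaving group nor a nucleophile, and that it would be a closed-shell exchange. It pictured both oxygens bridging C1 and C5 roughly symmetrically at the saddle point. The forecaster argued that nothing would stabilise these bridging oxygens, so the barrier should be very high. The forecaster judged the two sides to be roughly balanced in energy, so the transition state should be central. For O4 it expected the breaking bond to C1 and the forming bond to C5 to be stretched to nearly equal lengths.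

Bond orders (Wiberg, IAO basis) and IAO charges are ours, at B3LYP-D3(BJ)/def2-SVP on the geometries of the data set of Grambow, Pattanaik and Green, as is any energy named at that level. The saddle point and the energies at B97-D3/def2-mSVP are that set's own: electronic energies in the gas phase, each side as the set optimised it. The set checked that the motion of the imaginary mode fits the bonds that change, and it reports no path followed down from the saddle point.

Geometry comes next in my notes. The saddle point shows 2.03 Å for O4-C5 and 1.96 Å for C1-O2 and 1.93 Å for C5-O2 and 1.95 Å for O4-C1 at the transition state. For reference, the drawn bonds give an O4-C1 distance of 1.44 Å in the reactant and an O4-C5 distance of 1.45 Å in the product. On the two forming bonds: the bond order of O4-C5 at the transition state, 0.45, and that of C1-O2, 0.46, are about the same. On the two breaking bonds: the bond order of C5-O2 at the transition state, 0.32, and that of O4-C1, 0.31, are about the same. On how far each bond of O4 has come: O4-C1 has made 68% of its change in bond order at the transition state, and O4-C5 has made 45% of its change in bond order. Averaged over the ring of four, the four forming and breaking bonds have made 57% of their change in bond order on average. The charges on the oxygens are worth a line: the calculation gives O4 with a charge of -0.40 e in the reactant and O4 with a charge of -0.49 e at the transition state. Its partner shows O2 with a charge of -0.48 e.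

Now the energies. The calculation gives a barrier above the reactant that comes to 61.1 kcal/mol. Between the two sides it gives a reaction energy that comes to -2.6 kcal/mol. For the way back there is a reverse barrier of 63.7 kcal/mol above the product. A second value for my notes is a barrier above the reactant at B3LYP-D3(BJ)/def2-SVP//B97-D3/def2-mSVP that comes to 74.0 kcal/mol.

Verdicts, item by item. On the height of the barrier: the blind forecast of 68.0 kcal/mol for the barrier was 6.9 kcal/mol too high. On the position of the saddle point: the blind forecast that the transition state would be central holds: this is a central transition state. On the forming bond of O4: the blind forecast of 1.98 Å for O4-C5 at the transition state was 0.05 Å too short, which counts as a hit. On the breaking bond of O4: the forecast of 1.95 Å for O4-C1 was exactly right, which counts as a hit.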